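The bonds that change are all in this drawing: `C[C:7]1=[C:6](c2cccnc2)[CH2:1][C:9](=[O:4])[CH2:8]1>>C[C:7]([C:6](c1cccnc1)=[CH2:1])=[CH2:8].[C-:9]#[O+:4]`. C1-C9 and C8-C9 break, C1-C6 and C7-C8 rise to double bonds, C6-C7 drops to a single bond, and C9-O4 rises to a triple bond. As drawn, from left to right, this step is a cheletropic loss of carbon monoxide from a cyclic ketone to a diene. The ring is five-membered, made of C1, C6, C7, C8 and C9. C7 carries the methyl group, C6 carries the pyridine ring, and C9 is the ketone carbon with O4 on it. As drawn, C9 and O4 leave as carbon monoxide, and C1, C6, C7 and C8 remain as the diene.

How high is the saddle point between the ketone and those two products? And how far does that one number move when the kind of energy, the level or the medium changes?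

To start, the level is ωB97M-V/def2-TZVP//B3LYP-D3(BJ)/def2-SVP in the gas phase and the energies are given in electronic energy, unless something else is named; a barrier is counted from the reactant at its lowest located minimum. On that footing the step has a 57.8 kcal/mol barrier in electronic energy above the reactant at its lowest located minimum at ωB97M-V/def2-TZVP//B3LYP-D3(BJ)/def2-SVP in the gas phase. Zero-point energy is the vibrational energy that a molecule keeps even at absolute zero. With that term included, the step has a 55.4 kcal/mol barrier in electronic energy with zero-point energy above the reactant at its lowest located minimum at ωB97M-V/def2-TZVP//B3LYP-D3(BJ)/def2-SVP in the gas phase. Seen as a shift, going from electronic energy to electronic energy with zero-point energy at B3LYP-D3(BJ)/def2-SVP in the gas phase lowers the barrier, counted from the reactant at its lowest located minimum, by 2.4 kcal/mol. Enthalpy is the next kind, and it gives a 55.8 kcal/mol barrier in enthalpy above the reactant at its lowest located minimum at ωB97M-V/def2-TZVP//B3LYP-D3(BJ)/def2-SVP in the gas phase. Free energy is next, with a 55.0 kcal/mol barrier in free energy (harmonic, 1 atm) above the reactant at its lowest located minimum at ωB97M-V/def2-TZVP//B3LYP-D3(BJ)/def2-SVP in the gas phase. Seen the same way, going from electronic energy to free energy (harmonic, 1 atm) at B3LYP-D3(BJ)/def2-SVP in the gas phase lowers the barrier, counted from the reactant at its lowest located minimum, by 2.8 kcal/mol. The treatment of low modes is the next choice, and there the step has a 55.1 kcal/mol barrier in free energy (low modes after Grimme, 1 atm) above the reactant at its lowest located minimum at ωB97M-V/def2-TZVP//B3LYP-D3(BJ)/def2-SVP in the gas phase. The standard state closes this line, with a 55.0 kcal/mol barrier in free energy (harmonic, 1 M) above the reactant at its lowest located minimum at ωB97M-V/def2-TZVP//B3LYP-D3(BJ)/def2-SVP in the gas phase and a 55.1 kcal/mol barrier in free energy (low modes after Grimme, 1 M) above the reactant at its lowest located minimum at ωB97M-V/def2-TZVP//B3LYP-D3(BJ)/def2-SVP in the gas phase.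

Now the geometries stay as they are and the method is swapped. Side by side, the barrier in electronic energy above the reactant at its lowest located minimum in the gas phase, always with the saddle point and the minima on both sides as optimised at B3LYP-D3(BJ)/def2-SVP, comes to 56.1 kcal/mol at B3LYP-D3(BJ)/def2-SVP, 52.5 kcal/mol at B3LYP-D3(BJ)/def2-TZVP, 59.7 kcal/mol at PBE0-D3(BJ)/def2-TZVP, 60.8 kcal/mol at ωB97X-D/6-311+G(d,p) and 57.8 kcal/mol at ωB97M-V/def2-TZVP. Against the geometry's own method, in electronic energy in the gas phase, the change from B3LYP-D3(BJ)/def2-SVP to B3LYP-D3(BJ)/def2-TZVP//B3LYP-D3(BJ)/def2-SVP lowers the barrier, counted from the reactant at its lowest located minimum, by 3.6 kcal/mol. For the next method, in electronic energy in the gas phase, the change from B3LYP-D3(BJ)/def2-SVP to PBE0-D3(BJ)/def2-TZVP//B3LYP-D3(BJ)/def2-SVP raises the barrier, counted from the reactant at its lowest located minimum, by 3.5 kcal/mol. For the last of the three, in electronic energy in the gas phase, the change from B3LYP-D3(BJ)/def2-SVP to ωB97X-D/6-311+G(d,p)//B3LYP-D3(BJ)/def2-SVP raises the barrier, counted from the reactant at its lowest located minimum, by 4.7 kcal/mol.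

Solvent comes last, as a continuum around the molecule. In the first solvent, going from the gas phase to a conductor-like polarizable continuum model of toluene at B3LYP-D3(BJ)/def2-SVP, in electronic energy, raises the barrier, counted from the reactant at its lowest located minimum, by 1.4 kcal/mol, and going from the gas phase to the SMD (solvation model based on density) continuum model of toluene at B3LYP-D3(BJ)/def2-SVP, in electronic energy, raises the barrier, counted from the reactant at its lowest located minimum, by 3.6 kcal/mol. In the second solvent, going from the gas phase to a conductor-like polarizable continuum model of acetonitrile at B3LYP-D3(BJ)/def2-SVP, in electronic energy, raises the barrier, counted from the reactant at its lowest located minimum, by 2.5 kcal/mol, and going from the gas phase to the SMD (solvation model based on density) continuum model of acetonitrile at B3LYP-D3(BJ)/def2-SVP, in electronic energy, raises the barrier, counted from the reactant at its lowest located minimum, by 4.6 kcal/mol.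

The path ends with a reaction energy in electronic energy between the minima at the two ends of the path at B3LYP-D3(BJ)/def2-SVP in the gas phase that comes to 30.7 kcal/mol. The same path has a reaction energy in electronic energy between the minima at the two ends of the path at ωB97M-V/def2-TZVP//B3LYP-D3(BJ)/def2-SVP in the gas phase that comes to 25.7 kcal/mol.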